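`CC[C@@H:8]([CH2:1]C(F)F)[O:3][C:5](SC)=[S:2]`

Trust nothing that the structures do not show. At the reactant end of the path lies one molecule. C8 carries an ethyl group and O3, and its neighbour C1 carries H1 and a difluoromethyl group. O3 is joined to C5, and C5 holds S2 by a double bond and also bears a methylsulfanyl group. The step as drawn is `CC[C@@H:8]([CH2:1]C(F)F)[O:3][C:5](SC)=[S:2]>>CC/[CH:8]=[CH:1]/C(F)F.CS[C:5](=[O:3])[SH:2]`. As drawn, from left to right, this step is a Chugaev elimination.

Read the two sides against each other, atom by atom. H1 leaves C1 and ends on S2, so H1-S2 forms and H1-C1 breaks. C8-O3 breaks too, which parts the molecule in two. One of the new molecules holds C1 and C8, with the ethyl and difluoromethyl groups in their old places. The other holds O3, C5 and S2, keeps the methylsulfanyl group and has the former H1 on S2. In the drawing, C1-C8 rises to a double bond, O3-C5 rises to a double bond, and C5-S2 drops to a single bond. The reacting atoms H1, S2, C5, O3, C8 and C1 form a ring of six atoms at the transition state. Along the path the bonds change in one stage.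

A drawing carries no energy and no distance, and those are what a sceptic wants. Any number needs a stated footing. The level is B3LYP-D3(BJ)/def2-SVP in the gas phase, the energies are given in electronic energy and a barrier is counted from the minimum at the reactant end of the path, unless something else is named. By bond order is meant the Wiberg bond order in the IAO basis.

How far from H1 is S2 near the start of the stretch in which the bonds change, and what do H1-C1 and C8-O3 look like there? 5% into the stretch of the path in which the bonds change, the electronic energy at B3LYP-D3(BJ)/def2-SVP in the gas phase stands at 19.4 kcal/mol above the minimum at the reactant end of the path; H1-S2 is 2.18 Å long (bond order 0.05), H1-C1 is 1.10 Å long (0.87), C8-O3 is 1.59 Å long (0.80).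

Where does the transition state lie? The transition state is reached at 57% of the stretch of the path in which the bonds change. Is there a second way to place it? Judged by how far the bond changes have come at the transition state, 50% on average (under 40% early, over 60% late), the transition state is central; the per cent of the stretch says where it lies on the way, which is another measure.

And H1-S2, H1-C1 and C8-O3 at the transition state? 57% into the stretch of the path in which the bonds change, the electronic energy at B3LYP-D3(BJ)/def2-SVP in the gas phase stands at 35.5 kcal/mol above the minimum at the reactant end of the path; H1-S2 is 1.76 Å long (bond order 0.36), H1-C1 is 1.27 Å long (0.54), C8-O3 is 2.14 Å long (0.26).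

The point at 57% of that stretch is not the path's end: its energy stands 27.2 kcal/mol above the minimum at the product end of the path. Then comes a reaction energy that comes to 8.3 kcal/mol in electronic energy between the minima at the two ends of the path at B3LYP-D3(BJ)/def2-SVP in the gas phase.

What barrier does the path itself carry, and what does a second level make of it? The calculation finds a 35.5 kcal/mol barrier in electronic energy above the minimum at the reactant end of the path at B3LYP-D3(BJ)/def2-SVP in the gas phase. Right beside it stands a 41.0 kcal/mol barrier in electronic energy above the minimum at the reactant end of the path at ωB97M-V/def2-TZVP//B3LYP-D3(BJ)/def2-SVP in the gas phase.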